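Start with what is drawn. The reactant `C=C(O)/[C:5](C)=[CH:9]/[C:7](=C)[CH:6]=O` is an open chain. C5 carries a methyl group and the carbon of an enol unit, and it is doubly bonded to C9. C9 bears one hydrogen and is singly bonded to C7. C7 holds a terminal methylene group through a double bond and also the aldehyde carbon C6. In the product `C=C(O)[C:5](C)([CH:6]=O)[CH:9]=[C:7]=C` the aldehyde group has moved. C5-C6 forms and C7-C6 breaks. C5-C9 drops to a single bond, and C7-C9 rises to a double bond. C5 ends with four carbon neighbours, and C7 ends as the middle carbon of an allene. The reacting atoms C5, C9, C7 and C6 close a ring of four atoms at the transition state.

What would one say from the drawings alone? The forecaster reasoned that the aldehyde carbon could stay in touch with both ends of the three-carbon unit while it moves, so it expected a single rearrangement with no intermediate on the way. The forecaster argued that a thermal shift through four centres should be costly. It reasoned that the reactant's conjugated chain would be given up and that an allene would be made, so the product should lie above the reactant. The forecaster inferred that the transition state would lean toward the product side. It pictured the old bond to C7 as long there and the new bond to C5 as only partly made, and it concluded that the breaking bond would move ahead of the forming one. The barrier it guessed was built from the cost of the four-centre shift and the expected rise in energy to the product.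

Now to the path itself. Two conventions are needed: energies are given in electronic energy at B3LYP-D3(BJ)/def2-SVP in the gas phase, unless something else is named, and a barrier is counted from the minimum at the reactant end of the path, and by bond order is meant the Wiberg bond order in the IAO basis, by charge the IAO charge.

On the reactant side, look at how close C6 has come to C5 and how firmly C7 still has it: at 25% of the stretch of the path in which the bonds change the electronic energy at B3LYP-D3(BJ)/def2-SVP in the gas phase is 29.8 kcal/mol above the minimum at the reactant end of the path, with C5-C6 at 2.46 Å (bond order 0.07), C7-C6 at 1.56 Å (0.92).

The next thing to look for is the top of the path. There the calculation finds a 72.2 kcal/mol barrier in electronic energy above the minimum at the reactant end of the path at B3LYP-D3(BJ)/def2-SVP in the gas phase. A single-point energy on the same geometry yields a 74.0 kcal/mol barrier in electronic energy above the minimum at the reactant end of the path at ωB97M-V/def2-TZVP//B3LYP-D3(BJ)/def2-SVP in the gas phase. On the height of this step, the blind forecast of 45.0 kcal/mol for the barrier in electronic energy above the minimum at the reactant end of the path at B3LYP-D3(BJ)/def2-SVP in the gas phase came out 27.2 kcal/mol too low.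

Where along the bond changes does that top sit? The transition state lies at 63% of the stretch of the path in which the bonds change. As to its position, the blind forecast that the transition state would be late does not hold: judged by how far the bond changes have come, the transition state is central.

Do the two bonds to C6 change one after the other? C7-C6 is half changed at 58% of the stretch of the path in which the bonds change, and C5-C6 is half changed at 66% of that stretch. Concerning the sequence, the blind forecast that C7-C6 would change before C5-C6 along the path has the numbers leaning in its favour: they put C7-C6 ahead, though not by enough on every measure for a firm call.

The forecast that the path would run in one stage holds: along the path the bonds change in one stage.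

Last, look at the product end, where the aldehyde carbon sits on its new neighbour: at 97% of the stretch of the path in which the bonds change the electronic energy at B3LYP-D3(BJ)/def2-SVP in the gas phase is 36.2 kcal/mol above the minimum at the reactant end of the path, with C5-C6 at 1.65 Å (bond order 0.85), C7-C6 at 2.42 Å (0.07).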